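`C[Si](C)(C)O[C:5]([CH2:1][SiH:8](C)C)=[O:2]>>C[Si](C)(C)O[C:5](=[CH2:1])[O:2][SiH:8](C)C`

`C[SiH:8](C)[CH2:1][CH:5]=[O:2]>>C[SiH:8](C)[O:2][CH:5]=[CH2:1]`

Read from left to right, both reactions drawn here are of one class: each is a 1,3-shift of a silyl group from carbon to oxygen.

One thing differs between the two drawings: the group on C5. The trimethylsiloxy member has a trimethylsiloxy group there, joined through its oxygen, and the hydrogen member has a plain hydrogen. C5 is the carbonyl carbon, bonded to both C1 and O2, and the varied group sits directly on this reacting atom, while its own bond to C5 stays untouched. The starting material of the trimethylsiloxy member is a trimethylsilyl ester, and that of the hydrogen member is an aldehyde. In each, C1 is a methylene carbon between C5 and a dimethylsilyl group, whose silicon, Si8, keeps its two methyls and its own hydrogen. The dimethylsilyl group shifts from carbon to the carbonyl oxygen: Si8-O2 forms and Si8-C1 breaks. In the same step, C1-C5 rises to a double bond and C5-O2 drops to a single bond. Each product has a terminal methylene, C1, double-bonded to C5, with the dimethylsilyl group on O2. For the hydrogen member that product is a silyl enol ether. For the trimethylsiloxy member it is a ketene silyl acetal, with two silylated oxygens on C5.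

Which barrier is the lower is said only for gaps over 1.0 kcal/mol; both kinds of energy are computed on one set of geometries, optimised at B3LYP-D3(BJ)/def2-SVP, with the harmonic frequencies from there; the zero of both barriers is the reactant at its lowest located minimum; the level and the medium stay the same throughout: B3LYP-D3(BJ)/def2-SVP, in the gas phase; zero-point-corrected means that the zero-point energy of the harmonic vibrations is added to the electronic energy.

In electronic energy one finds a barrier of 38.3 kcal/mol for the trimethylsiloxy member and of 35.0 kcal/mol for the hydrogen member; the hydrogen member's is the lower by 3.3 kcal/mol.

In the zero-point-corrected energy the calculation gives 37.2 kcal/mol for the trimethylsiloxy member and 34.3 kcal/mol for the hydrogen member: the two lie 2.9 kcal/mol apart, and the hydrogen member has the lower barrier.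

From electronic energy to the zero-point-corrected energy the trimethylsiloxy member's barrier moves by -1.1 kcal/mol and the hydrogen member's by -0.7 kcal/mol; the hydrogen member's barrier less the trimethylsiloxy member's makes a gap of -3.3 kcal/mol before the change and of -2.9 kcal/mol after, a move of 0.4 kcal/mol.

For the 196 pairs counted in this class, which 185 reactions make up, the same change of the kind of energy moves a barrier by 0.9 kcal/mol in the median and a pair's gap by 0.2 kcal/mol, sizes without sign; eight of ten gaps move by 0.3 kcal/mol or less; counted over the 127 pairs whose gap is called in electronic energy: the same order in the zero-point-corrected energy in 122, the other order in none, too close to call in 5; this pair is among those counted.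

If a further pair of this class is in question, the estimate of the gap in the zero-point-corrected energy is the gap in electronic energy, to within 0.3 kcal/mol in eight cases of ten; against a gap's 0.2 kcal/mol, a barrier's own median move is 0.9 kcal/mol: twice as much or more; these numbers are on the change of the kind of energy alone, not on how true the harmonic treatment is.

With 0.4 kcal/mol, the move of this pair's gap lies beyond the allowance of 0.3 kcal/mol; and the order stands: the lower barrier is the hydrogen member's in electronic energy and in the zero-point-corrected energy.

How often such an estimate holds was counted on some computed cases of the class; for further cases it may hold less often.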